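Look at the drawing with me, and start with what sits on and next to the reacting atoms: `CNC(=O)[C@H]1C[C@@H:7]2[N:1]=[N:3][C@H:6]1[CH:5]=[N:8]2>>CNC(=O)[C@H]1C[CH:7]=[N:8][CH:5]=[CH:6]1.[N:3]#[N:1]`. The step drawn here, read from left to right, is a retro-Diels-Alder loss of dinitrogen from the bicyclic adduct of an azine and an alkene. What do you find at C6? It carries one hydrogen and is bonded to N3, to C5 and to the ring carbon that bears the amide group, whose nitrogen holds a methyl group. And at C7? It also carries one hydrogen, with bonds to N1, to N8 and to the ring methylene. These two carbons are the ends of the bicycle, joined by three bridges: N3 and N1 with their double bond, C5 and N8 with theirs, and the saturated pair made up of the methylene and the amide-bearing carbon. What leaves? C6-N3 breaks, N1-C7 breaks, and N3-N1 rises to a triple bond: that pair of atoms departs as dinitrogen. What is new on the product side? No new pair of atoms is bonded. C6-C5 rises to a double bond, C7-N8 rises to a double bond, and N8-C5 drops to a single bond. The other product is a single six-membered ring with one nitrogen atom. A reaction energy is the difference between the separate, relaxed molecules of the two sides; electronic energies in the gas phase are used throughout; the geometries come from B3LYP-D3(BJ)/def2-SVP and stay the same at both levels. At B3LYP/def2-SVP this step's reaction energy is -36.1 kcal/mol; at B3LYP-D3(BJ)/def2-SVP it is -31.6 kcal/mol, a shift of +4.5 kcal/mol. Among the 538 steps counted for this class, the median shift is +5.4 kcal/mol, with eight of ten between +4.8 kcal/mol and +5.9 kcal/mol; this step, one of those counted, lies under that span. For a further step in this class, add 5.4 kcal/mol to the value at B3LYP/def2-SVP, and the result estimates that step's reaction energy at B3LYP-D3(BJ)/def2-SVP, allowing 0.6 kcal/mol, as far as that span reaches from the median; it is the shift's spread that the margin measures: how near either level comes to the true value is another matter. For this step the rule yields -36.1 kcal/mol plus 5.4 kcal/mol, that is -30.7 kcal/mol; the calculation at B3LYP-D3(BJ)/def2-SVP has -31.6 kcal/mol, 0.9 kcal/mol away, outside the margin.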